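How far along its path does the saddle point of this ring closure lie, and does this step go with its class?

Let us take it slowly, and begin with the groups that the drawing shows at the reacting atoms, in the labelled reaction `C[C:1](/[CH:2]=[C:8](/C(=O)C(F)(F)F)[CH:3]=[CH2:7])=[C:6]=O>>C[C:1]1=[CH:2][C:8](C(=O)C(F)(F)F)=[CH:3][CH2:7][C:6]1=O`. At one end of the open chain stands C6, the ketene carbon that carries the oxygen, and it is doubly bonded to C1. C1 bears a methyl group and is joined to C2, a carbon with one hydrogen. C2 is doubly bonded to C8. C8 bears the trifluoroacetyl group, a ketone carbonyl with a trifluoromethyl group on it. C8 is also joined to C3, a carbon with one hydrogen, and C3 is doubly bonded to C7, the methylene end of the chain.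

As drawn, from left to right, this step is a six-electron ring closure of a dienylketene to a cyclohexa-2,4-dienone.

Now follow the bonds along the chain. C6 and C7 are its two ends, and C6-C7 is the one new bond. The product `C[C:1]1=[CH:2][C:8](C(=O)C(F)(F)F)=[CH:3][CH2:7][C:6]1=O` has a ring of six carbon atoms. No bond breaks as drawn; everything else in the step is a shift of double bonds. C6-C1 drops to a single bond. C1-C2 rises to a double bond. C2-C8 drops to a single bond. C8-C3 rises to a double bond. C3-C7 drops to a single bond.

Then look at what surrounds the new bond in the product. C6 keeps its oxygen and is now a ring ketone carbon, with C1 on one side and C7 on the other. C7 keeps its two hydrogens and is now a ring methylene, joined to C3 and C6. The methyl group stays on C1, the neighbour of C6. The trifluoroacetyl group stays on C8, and C3 lies between C8 and C7. C2, with its one hydrogen, lies between C1 and C8.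

How far a bond has come means the share that it has made of its change in Wiberg bond order between the path's two ends; energies are electronic, at B3LYP-D3(BJ)/def2-SVP, in the gas phase, counted from the minimum at the reactant end of the path.

4.7 kcal/mol is the barrier, -31.3 kcal/mol the reaction energy.

The saddle point in numbers: C6-C7 2.26 Å (bond order 0.24).

At the saddle point the forming bond has come 23% of its way; its class, 176 steps computed alike, has a median of 26%, with eight of ten from 24% to 29%: this step lies at the lower edge of that span, within a point of its end.

Cut in two at their median reaction energy, -29.4 kcal/mol, these steps part so: the more downhill half has its saddle points at a median of 25%, the other half at 28%: in this class the bonds have come less far at the saddle points of the more downhill steps; this step is of the more downhill half.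

Taken class by class, 167 classes computed alike: the classes' saddle points lie at a median of 26% in the third with the most downhill median reaction energies (-107.9 kcal/mol to -35.0 kcal/mol), 39% in the middle third, 51% in the third at the uphill end (-7.8 kcal/mol to +38.4 kcal/mol); this step's class, at -29.4 kcal/mol, belongs to the middle third; for related steps textbooks know this direction, the more downhill the earlier the saddle point, as the Hammond postulate.

On a next step of this step's class allow for 3 points to either side of the class's median: eight of ten or more of its steps lie within that; less far the more downhill that next step is.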